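Taking `O=c1o[cH:6][cH:4][cH:8][cH:3]1.CC[C:5](C(=O)OC)=[CH2:1]>>CC[C@@:5]1(C(=O)OC)[C@H:6]2OC(=O)[C@H:3]([CH:8]=[CH:4]2)[CH2:1]1` as drawn, the bonds to be made are C3-C1 and C6-C5, and none has to be broken. As drawn, from left to right, this step is a Diels-Alder reaction of a 2-pyrone with an alkene. The pyrone is a six-membered ring of five carbons and one oxygen. Its ring oxygen is bonded to C6 on one side and on the other to the carbonyl carbon of the lactone, which in turn is bonded to C3. Between C3 and C6 run C8 and C4, and each of these four ring carbons carries one hydrogen. As drawn, the diene unit of the ring has its double bonds at C3-C8 and C4-C6, with C8-C4 single between them. The alkene has two unlike ends: C1 is a methylene end with two hydrogens, and C5 bears an ethyl group and a methyl ester group and no hydrogen. C3 is the pyrone carbon that bonds to C1, and C6, the one attached to the ring oxygen, bonds to C5. C1-C5 drops to a single bond, C3-C8 and C4-C6 each drop to a single bond, and C8-C4 rises to a double bond. New in the product is a bicyclic skeleton in which three two-atom bridges link C3 and C6: the lactone unit, C8-C4 and C1-C5. C5 is now a quaternary carbon, bearing the ethyl and ester groups beside C1 and C6. The geometries come from B3LYP-D3(BJ)/def2-SVP; the barriers, electronic energies in the gas phase, count from the separated molecules. This step's barrier reads 24.4 kcal/mol at B3LYP/def2-SVP and 12.2 kcal/mol at B3LYP-D3(BJ)/def2-SVP, a move by -12.2 kcal/mol. For that change the class's median is -12.4 kcal/mol over 180 steps computed alike; eight of ten lie between -13.5 kcal/mol and -11.0 kcal/mol; this step lies inside that span. Take the barrier at B3LYP/def2-SVP of a next step computed alike and add the median of its class; the barrier at B3LYP-D3(BJ)/def2-SVP should lie within 1.4 kcal/mol of that: eight of ten or more of the counted steps lay inside. Left as it stands, this step's 24.4 kcal/mol at B3LYP/def2-SVP lies 12.2 kcal/mol from its barrier at B3LYP-D3(BJ)/def2-SVP; the sum with the median, 12.0 kcal/mol, is 0.2 kcal/mol off, within the allowance. This step is one of the 180 steps counted.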